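`CCC(=O)c1cc[n:4][c:3]([N:9]=[N+:2]=[N-:7])c1`

The azide group sits on C3 of a pyridine ring, and the ring nitrogen N4 is bonded directly to C3. The azide chain runs from C3 through N9 and N2 to the terminal N7; as drawn, N2 carries the formal positive charge and N7 the formal negative one. N4 bears no substituent: its two bonds lie within the ring, one to C3 and one to a ring carbon that carries hydrogen. The other ring neighbour of C3 is also a carbon with hydrogen, and beyond it stands the ring carbon that bears the propanoyl group, para to N4. This ketone side chain, an ethyl group on a carbonyl carbon, is separated from C3 by one ring atom. The reactant is `CCC(=O)c1cc[n:4][c:3]([N:9]=[N+:2]=[N-:7])c1`.

In the reaction, N4-N7 forms, joining the terminal azide nitrogen to the ring nitrogen. C3-N9 gains double-bond character. No bond is drawn as breaking, and one molecule gives one molecule with the same atoms. The two formal charges of the azide group are absent from the product as drawn, which is `CCC(=O)c1cc[n:4]2[c:3](c1)[n:9][n:2][n:7]2`.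

This product has a five-membered ring fused to a six-membered ring. The five-membered ring holds four nitrogens and one carbon. The two rings share N4 and C3, while N9, N2 and N7 complete the new ring and carry no substituent. The propanoyl group stays on its carbon in the six-membered ring, still para to N4 and still separated from C3 by one ring atom.

As drawn, this reaction is an azide-tetrazole ring closure; a card of that class is counted over 57 such reactions that we have computed ourselves, each with a path that joins its two ends; all of them start from a 2-azidopyridine with a group at position 4. At ωB97M-V/def2-TZVP//B3LYP-D3(BJ)/def2-SVP in the gas phase, all energies are electronic; a barrier counts from the minimum at the reactant end of the path. Eight of ten barriers of the card lie between 19.7 kcal/mol and 20.4 kcal/mol; the median is 20.1 kcal/mol. How far such an estimate carries, the members show: left out in turn and given the median of the others, they are missed by 0.2 kcal/mol on the mean; for 100% of them the estimate lies within two kcal/mol. The card's estimate for this reaction, made without it, comes to 20.1 kcal/mol. The barrier from the calculation itself is 20.1 kcal/mol. Among the card's barriers this one lies inside the span that holds eight of ten. The estimate came out exactly right, to the tenth; the card's mean error is 0.2 kcal/mol. At the saddle point, for N4-N7 eight of ten of the card's reactions have 1.97 Å to 1.99 Å, the card estimates 1.98 Å, and the calculation gives 1.98 Å. As judged by how far its bonds have changed, the saddle point is early.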